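Start with what the forecaster could see, and what not. It had the drawn structures, the list of bonds that change, and the question that was put to it. It had no number from any calculation. You are in the same position for the next few minutes, so look at the reactant with me: `C/[C:4](=[N:8]/[C:1](C)(C)[CH2:9]C)[NH2:3]`. N8 carries a carbon, C1, that bears two methyl groups and an ethyl group whose methylene carbon is C9. On the other side of N8 sits C4, and C4 holds the amino nitrogen N3 with the hydrogen H3.

What has to happen? The products are `[H]/[N:3]=[C:4](\C)[N:8]=[C:1](C)C` and `C[CH3:9]`. H3 leaves N3 and ends up on C9, so N3-H3 breaks and C9-H3 forms. C1-C9 breaks, and that sets ethane free. Count the atoms that take part: H3, N3, C4, N8, C1, C9. At the transition state the reacting atoms form a ring of six atoms.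

How did the forecaster get from there to its guesses? The forecaster reasoned that a fragmentation through such a ring would be costly, since a strong carbon-carbon bond should be largely broken at the top while the new pi bond would be only partly there. It thought that the substitution at C1 would ease the stretching of C1-C9. It reasoned that a nitrogen-bound hydrogen should be given up more readily than a carbon-bound one, and that the nitrogen lone pairs would help the developing conjugated system. The forecaster concluded that the barrier should come out somewhat under that of an all-carbon analogue. It judged that the overall change would cost some energy, since two sigma bonds would be traded for one sigma bond and one extra pi bond. The forecaster inferred a central transition state, with C1-C9 expected to be stretched and N3-H3 expected to be lengthened as the hydrogen moved toward C9.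

Now to the calculation, geometry before energy. Take the carbon-carbon bond. The optimised reactant shows a C1-C9 distance of 1.55 Å at the reactant end of the path, and at the saddle point you find a C1-C9 distance of 2.46 Å at the transition state. On that length, the forecast of 2.15 Å for C1-C9 is 0.31 Å shorter than the calculated value.

And the hydrogen, where is it? The path starts with an N3-H3 distance of 1.01 Å at the reactant end of the path. The saddle point has an N3-H3 distance of 1.24 Å at the transition state and a C9-H3 distance of 1.45 Å. The forecast of 1.35 Å for N3-H3 is 0.11 Å longer than the calculated value and counts as a hit.

Lengths are one way to look at a bond; bond orders are another. A word on terms: by bond order is meant the Wiberg bond order in the IAO basis, by charge the IAO charge, at B3LYP-D3(BJ)/def2-SVP. How far has each of the three bonds come? In the calculation, C1-C9 has made 70% of its change in bond order at the transition state. For the two bonds to the hydrogen, N3-H3 has made 44% of its change in bond order, and C9-H3 has made 40% of its change in bond order. Over the three of them, the three forming and breaking bonds have made 51% of their change in bond order on average. As to where the saddle point lies on the path, the blind forecast that the transition state would be central holds: the transition state is central.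

You can also ask what the charges do on the two carbons that part. C9 goes from a charge of -0.23 e on C9 at the reactant end of the path to a charge of -0.45 e on C9 at the transition state. C1 goes from a charge of 0.15 e on C1 at the reactant end of the path to a charge of 0.23 e on C1 at the transition state.

That leaves the energies. The convention comes before any of them: unless something else is named, an energy here is an electronic energy at ωB97M-V/def2-TZVP on geometries from B3LYP-D3(BJ)/def2-SVP in the gas phase, and a barrier is counted from the minimum at the reactant end of the path. What do the two ends of the path have between them? The calculation finds a 12.6 kcal/mol reaction energy in electronic energy between the minima at the two ends of the path at ωB97M-V/def2-TZVP//B3LYP-D3(BJ)/def2-SVP in the gas phase. How high is the climb? The geometry method itself gives a barrier in electronic energy above the minimum at the reactant end of the path at B3LYP-D3(BJ)/def2-SVP in the gas phase that comes to 54.8 kcal/mol. A second functional on the same structures yields a barrier in electronic energy above the minimum at the reactant end of the path at M06-2X/def2-TZVP//B3LYP-D3(BJ)/def2-SVP in the gas phase that comes to 61.6 kcal/mol. The third one has a barrier in electronic energy above the minimum at the reactant end of the path at ωB97M-V/def2-TZVP//B3LYP-D3(BJ)/def2-SVP in the gas phase that comes to 61.9 kcal/mol. Against this value, the blind forecast of 49.0 kcal/mol for the barrier in electronic energy above the minimum at the reactant end of the path at ωB97M-V/def2-TZVP//B3LYP-D3(BJ)/def2-SVP in the gas phase lies 12.9 kcal/mol under the calculated value.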